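`CCC(C)(C)[C:5]#[CH:1].C[BH:6]C>>CCC(C)(C)/[CH:5]=[CH:1]/[B:6](C)C`

`CC(C)(c1ccco1)[C:5]#[CH:1].C[BH:6]C>>CC(C)(c1ccco1)/[CH:5]=[CH:1]/[B:6](C)C`

Taken from left to right as drawn, each of the two reactions is a hydroboration of an alkyne by a free monomeric borane, boron and hydrogen adding to one side over four centres.

The single change between the two structures is one group: where the ethyl member has an ethyl group, the 2-furyl member has a 2-furyl group, a five-membered ring of four carbons and one oxygen, bonded through the ring carbon next to that oxygen. On the left-hand side of each reaction stand two molecules: a terminal alkyne, with its triple bond between C1 and C5, and dimethylborane, in which B6 carries two methyl groups and H6. C1 is the end carbon of the alkyne and bears a hydrogen; C5 is bonded to a quaternary carbon that carries two methyl groups and the varied group. On the right-hand side of each reaction stands one molecule, an alkene with the dimethylboryl group on C1 and the former H6 on C5. Two bonds are new there, C1-B6 and C5-H6, and one is gone, B6-H6. C1-C5 is drawn triple on the left-hand side and double on the right-hand side. On both sides the ethyl or 2-furyl group stands on the quaternary carbon: it is bonded to no atom whose bonds change, and one carbon separates it from C5, with C1 and B6 further off.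

A difference of 1.0 kcal/mol or less is too close to call; above that, the lower reaction energy is the more negative or less positive one; at neither level is a structure relaxed again: reactants and products stand as optimised at B3LYP-D3(BJ)/def2-SVP; right-hand side less left-hand side, taken between the separate, relaxed molecules of the two sides: that is either member's reaction energy; only the level changes; the reaction energies stay electronic and in the gas phase.

At M06-2X/def2-TZVP, -48.3 kcal/mol is computed as the reaction energy of the ethyl member, -49.4 kcal/mol as that of the 2-furyl member; the two differ by 1.1 kcal/mol, with the 2-furyl member the lower.

Taken at ωB97M-V/def2-TZVP, the reaction energy is -50.2 kcal/mol in the ethyl member's case and -51.4 kcal/mol in the 2-furyl member's: a difference of 1.2 kcal/mol, and the 2-furyl member lies lower.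

On paper, the 2-furyl member's reaction forwards and the ethyl member's backwards add up to an exchange, whose energy is the 2-furyl member's reaction energy less the ethyl member's.

Between M06-2X/def2-TZVP and ωB97M-V/def2-TZVP the shifts in reaction energy are -1.9 kcal/mol for the ethyl member, -2.0 kcal/mol for the 2-furyl member; the difference reads -1.1 kcal/mol at M06-2X/def2-TZVP and -1.2 kcal/mol at ωB97M-V/def2-TZVP and so changes by 0.1 kcal/mol.

The count for this class covers 90 pairs built from 68 reactions: this change of level shifts a reaction energy by 1.8 kcal/mol and the difference within a pair by 0.2 kcal/mol, median sizes; in eight pairs out of ten the difference changes by at most 0.4 kcal/mol; for the 56 pairs that can be ranked at M06-2X/def2-TZVP, the ranking at ωB97M-V/def2-TZVP is the same in 56, reversed in none and too close to call in none; the pairs counted for the class include this pair.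

Looking ahead to the next pair of this class, no correction is applied: the difference at M06-2X/def2-TZVP is taken over at ωB97M-V/def2-TZVP, and eight times out of ten that misses by 0.4 kcal/mol or less; the lower member stays the lower in 56 of 56 pairs that can be ranked; a difference changes by 0.2 kcal/mol in the median, a reaction energy on its own shifts by 1.8 kcal/mol: at least twice as much; what is measured is the change of level, not the error of either level.

This pair: a change of 0.1 kcal/mol in the difference, within the 0.4 kcal/mol that covers eight pairs in ten; the 2-furyl member stays the lower member, at M06-2X/def2-TZVP and at ωB97M-V/def2-TZVP.

How often such an estimate holds was counted on some computed cases of the class; for further cases it may hold less often.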